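Which bonds change in the step `C1=[C:5]([N:3]=[C:1]2CC2)[CH2:2]1>>C1=[C:5]=[N:3][C:1]2(CC2)[CH2:2]1`, and how high is its barrier? In the reactant `C1=[C:5]([N:3]=[C:1]2CC2)[CH2:2]1`, the nitrogen N3 stands between two rings. On one side it is joined by a single bond to C5, a ring carbon of a cyclopropene; on the other it carries a double bond to C1, a ring carbon of a cyclopropane whose remaining two members are methylene carbons. N3 bears no hydrogen, and its two neighbours are C5 and C1. C5 bears no hydrogen either: its three neighbours are N3, the methylene carbon C2 of its own ring, and the unlabelled ring carbon, to which it is double-bonded. C2 bears two hydrogens and is bonded to C5 and to that unlabelled carbon. C1 bears no hydrogen. By its class are meant the steps of two public data sets, computed anew, that share its pattern of bonds formed, broken and changed in order between the same elements. In this step the methylene carbon C2 changes partner. The C2-C5 bond breaks, which opens the cyclopropene ring, and the new C2-C1 bond forms at the carbon on the far side of N3 from C5. C2 keeps its two hydrogens and its bond to the unlabelled ring carbon. C5-N3 rises to a double bond, and C1-N3 drops to a single bond. No bond of the cyclopropane changes. At the saddle point the reacting atoms C2, C5, N3 and C1 form a ring of four atoms. The product `[C:5]1=C[CH2:2][C:1]2(CC2)[N:3]=1` has a new ring of five atoms: C5, N3, C1, C2 and the unlabelled carbon. In it C5 bears double bonds to N3 and to the unlabelled carbon, a cyclic ketenimine, and C1 is a spiro centre shared with the cyclopropane, bonded to N3, C2 and its two methylene neighbours. Counted from the minimum at the reactant end of the path: electronic energies, gas phase, geometries from B3LYP-D3(BJ)/def2-SVP throughout. 52.4 kcal/mol at M06-2X/def2-TZVP, 52.0 kcal/mol at ωB97M-V/def2-TZVP: this step's barrier moves by -0.4 kcal/mol between the two. Eight of ten of the 135 steps of its class computed alike show a move between -1.7 kcal/mol and +2.5 kcal/mol, with a median of +0.7 kcal/mol: this step lies inside that span. The barrier at M06-2X/def2-TZVP with the class's median added came within 2.4 kcal/mol of the barrier at ωB97M-V/def2-TZVP in eight of ten or more of these steps: allow for as much on a next step of the class. For this step too the sum came within the allowance: 53.1 kcal/mol, 1.1 kcal/mol from its barrier at ωB97M-V/def2-TZVP; with nothing added the two barriers lie 0.4 kcal/mol apart; this step is itself among the 135 steps counted.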